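`O=C[C@H:8]([O:6][CH:1]=[O:2])[CH2:3]c1ccco1`

Notes to self: C8 carries the aldehyde group and the formate oxygen O6, and C1 is the formate carbon with its carbonyl oxygen O2. C3, next door, is a methylene carbon bearing the furan ring and H3.

The step as drawn: `O=C[C@H:8]([O:6][CH:1]=[O:2])[CH2:3]c1ccco1>>[OH:2][CH:1]=[O:6].O=C/[CH:8]=[CH:3]\c1ccco1`

The step drawn here, read from left to right, is an ester pyrolysis (syn elimination of an acid from a carboxylic or carbonic ester).

From the drawing, H3-O2 forms, H3-C3 breaks and C8-O6 breaks. C3-C8 rises to a double bond, O6-C1 rises to a double bond and C1-O2 drops to a single bond. At the transition state the reacting atoms H3, O2, C1, O6, C8 and C3 form a ring of six atoms.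

How hard should this be? The forecaster reasoned that the furan ring on C3 and the aldehyde group on C8 would each conjugate with the new double bond. It expected both to stabilise the transition state and to cut the barrier against a plain alkyl formate. For the overall balance, the forecaster reasoned that trading a carbon-oxygen bond and a carbon-hydrogen bond for a carbon-carbon pi bond and an oxygen-hydrogen bond would be roughly even. The extended conjugation of the product should ease that balance and still leave it positive.

Time for energies: energies are given in electronic energy at ωB97M-V/def2-TZVP//B3LYP-D3(BJ)/def2-SVP in the gas phase and a barrier is counted from the reactant at its lowest located minimum, unless something else is named. The calculation arrives at a 53.2 kcal/mol barrier at ωB97M-V/def2-TZVP//B3LYP-D3(BJ)/def2-SVP in the gas phase, in electronic energy, above the reactant at its lowest located minimum. On the height of the climb, the blind forecast of 41.0 kcal/mol for the barrier in electronic energy above the reactant at its lowest located minimum at ωB97M-V/def2-TZVP//B3LYP-D3(BJ)/def2-SVP in the gas phase lies 12.2 kcal/mol under the calculated value.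

Where does the count start? A second starting point carries a 53.2 kcal/mol barrier at ωB97M-V/def2-TZVP//B3LYP-D3(BJ)/def2-SVP in the gas phase, in electronic energy, above the minimum at the reactant end of the path.

Now the same geometries under other functionals: with the saddle point and the minima on both sides kept as optimised at B3LYP-D3(BJ)/def2-SVP, the barrier in electronic energy above the reactant at its lowest located minimum in the gas phase comes to 47.5 kcal/mol at B3LYP-D3(BJ)/def2-SVP, 55.0 kcal/mol at M06-2X/6-311+G(d,p), 49.6 kcal/mol at PBE0-D3(BJ)/def2-SVP, 52.7 kcal/mol at ωB97X-D/def2-TZVP and 53.2 kcal/mol at ωB97M-V/def2-TZVP. Each shift below starts from the geometry's own level. To begin with, from B3LYP-D3(BJ)/def2-SVP to PBE0-D3(BJ)/def2-SVP//B3LYP-D3(BJ)/def2-SVP the barrier, counted from the reactant at its lowest located minimum, rises by 2.1 kcal/mol; both barriers are in electronic energy in the gas phase. Next in line, from B3LYP-D3(BJ)/def2-SVP to ωB97X-D/def2-TZVP//B3LYP-D3(BJ)/def2-SVP the barrier, counted from the reactant at its lowest located minimum, rises by 5.2 kcal/mol; both barriers are in electronic energy in the gas phase. Finally, from B3LYP-D3(BJ)/def2-SVP to M06-2X/6-311+G(d,p)//B3LYP-D3(BJ)/def2-SVP the barrier, counted from the reactant at its lowest located minimum, rises by 7.5 kcal/mol; both barriers are in electronic energy in the gas phase.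

Solvent models come last. For the polar medium, at B3LYP-D3(BJ)/def2-SVP, in electronic energy, a conductor-like polarizable continuum model of acetonitrile in place of the gas phase moves the barrier, counted from the reactant at its lowest located minimum, by 0.1 kcal/mol: the two values count as about the same; likewise, at B3LYP-D3(BJ)/def2-SVP, in electronic energy, the SMD (solvation model based on density) continuum model of acetonitrile in place of the gas phase moves the barrier, counted from the reactant at its lowest located minimum, by 0.0 kcal/mol: the two values count as about the same. For the other medium, at B3LYP-D3(BJ)/def2-SVP, in electronic energy, a conductor-like polarizable continuum model of toluene in place of the gas phase moves the barrier, counted from the reactant at its lowest located minimum, by 0.1 kcal/mol: the two values count as about the same; likewise, at B3LYP-D3(BJ)/def2-SVP, in electronic energy, the SMD (solvation model based on density) continuum model of toluene in place of the gas phase moves the barrier, counted from the reactant at its lowest located minimum, by 0.2 kcal/mol: the two values count as about the same.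

Where does the step lead? The path closes with an 8.5 kcal/mol reaction energy at ωB97M-V/def2-TZVP//B3LYP-D3(BJ)/def2-SVP in the gas phase, in electronic energy, between the minima at the two ends of the path. The geometry's own level gives a 4.6 kcal/mol reaction energy at B3LYP-D3(BJ)/def2-SVP in the gas phase, in electronic energy, between the minima at the two ends of the path. Full separation brings a 13.2 kcal/mol reaction energy at ωB97M-V/def2-TZVP//B3LYP-D3(BJ)/def2-SVP in the gas phase, in electronic energy, between the separate, relaxed molecules of the two sides. The blind forecast of 5.0 kcal/mol for the reaction energy in electronic energy between the separate, relaxed molecules of the two sides at ωB97M-V/def2-TZVP//B3LYP-D3(BJ)/def2-SVP in the gas phase lies 8.2 kcal/mol under the calculated value.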